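What sits on the atoms that have to react? In `CC[CH:2]=[N+:7]=[N-:4]`, C2 carries an ethyl group and one hydrogen and is joined to N7, which bears the formal positive charge; next along is the terminal N4, which bears the formal negative charge. In `CN(C)[C:9]#[C:3]C`, C9 carries the dimethylamino group and C3 carries a methyl group. The drawn product is `CC[C@H:2]1[N:7]=[N:4][C:3](C)=[C:9]1N(C)C`.

The step drawn here, read from left to right, is a 1,3-dipolar cycloaddition of a diazo compound to an alkyne.

What must change to get from one side to the other? Two bonds form, C2-C9 and N4-C3. The product holds a ring of five atoms: C2, N7, N4, C3 and C9. C2-N7 drops to a single bond. C9-C3, triple as drawn, stands double in the product.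

The drawing carries no energy, and a sceptic has two questions to ask of it. How high is the barrier at the level where the geometry was found? And how far does that number differ at other levels?

The saddle point and the minima on both sides were optimised at B3LYP-D3(BJ)/def2-SVP. At the saddle point the reacting atoms form a ring of five atoms. Every other level here is a single point on those geometries.

Unless something else is named, barriers are counted from the complex of the two partners and given in electronic energy, in the gas phase, at B3LYP-D3(BJ)/def2-SVP.

What, then, does the geometry's own level give? The calculation finds a 22.1 kcal/mol barrier above the complex of the two partners, in electronic energy at B3LYP-D3(BJ)/def2-SVP in the gas phase. For the whole step, the same level has a reaction energy that comes to -54.2 kcal/mol between the minima at the two ends of the path, in electronic energy at B3LYP-D3(BJ)/def2-SVP in the gas phase.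

Now the other levels, one at a time, beginning with the one that keeps the basis set of the geometry's own level. What stands there for the barrier? On those geometries the calculation yields a 24.8 kcal/mol barrier above the complex of the two partners, in electronic energy at B3LYP/def2-SVP//B3LYP-D3(BJ)/def2-SVP in the gas phase. And for the whole step? Here we have a reaction energy that comes to -50.9 kcal/mol between the minima at the two ends of the path, in electronic energy at B3LYP/def2-SVP//B3LYP-D3(BJ)/def2-SVP in the gas phase. How large is the shift? In electronic energy in the gas phase, the change from B3LYP-D3(BJ)/def2-SVP to B3LYP/def2-SVP//B3LYP-D3(BJ)/def2-SVP raises the barrier, counted from the complex of the two partners, by 2.7 kcal/mol.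

The next level differs from the geometry's own level in its basis set alone. What does the barrier come to now? On the same geometries there stands a 21.2 kcal/mol barrier above the complex of the two partners, in electronic energy at B3LYP-D3(BJ)/6-31G(d)//B3LYP-D3(BJ)/def2-SVP in the gas phase. The whole step comes out with a reaction energy that comes to -57.3 kcal/mol between the minima at the two ends of the path, in electronic energy at B3LYP-D3(BJ)/6-31G(d)//B3LYP-D3(BJ)/def2-SVP in the gas phase. What is the shift this time? In electronic energy in the gas phase, the change from B3LYP-D3(BJ)/def2-SVP to B3LYP-D3(BJ)/6-31G(d)//B3LYP-D3(BJ)/def2-SVP moves the barrier, counted from the complex of the two partners, by 0.9 kcal/mol: the two values count as about the same.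

One level remains, and it differs from the geometry's own level in both functional and basis set. What number stands here? The calculation arrives at a 25.3 kcal/mol barrier above the complex of the two partners, in electronic energy at ωB97X-D/6-311+G(d,p)//B3LYP-D3(BJ)/def2-SVP in the gas phase. Across the whole step there is a reaction energy that comes to -58.4 kcal/mol between the minima at the two ends of the path, in electronic energy at ωB97X-D/6-311+G(d,p)//B3LYP-D3(BJ)/def2-SVP in the gas phase. And the shift? In electronic energy in the gas phase, the change from B3LYP-D3(BJ)/def2-SVP to ωB97X-D/6-311+G(d,p)//B3LYP-D3(BJ)/def2-SVP raises the barrier, counted from the complex of the two partners, by 3.2 kcal/mol.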